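`CO/[CH:7]=[CH:3]/[CH:4]=[CH:6]/CCC/[CH:9]=[CH:8]/C`

Let us begin with what stands on the board. A methoxy group sits on C7, at one end of the conjugated pair of double bonds, and C6, at the other end, carries a chain of three methylene groups that runs to C9. C9 is doubly bonded to C8, and C8 bears a methyl group. We write the step out in full: `CO/[CH:7]=[CH:3]/[CH:4]=[CH:6]/CCC/[CH:9]=[CH:8]/C>>CO[C@H:7]1[C@@H:8](C)[C@@H:9]2CCC[C@H:6]2[CH:4]=[CH:3]1`. As drawn, from left to right, this step is an intramolecular Diels-Alder reaction.

Reading the two sides against each other, we see that C6-C9 and C7-C8 are the two bonds that form. C3-C7, C6-C4 and C9-C8 each drop to a single bond, and C4-C3 rises to a double bond. The drawn product has a six-membered ring with the methoxy and methyl groups on neighbouring carbons, and the three methylene groups close a five-membered ring with C6 and C9.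

We optimise the saddle point and the minima on both sides at B3LYP-D3(BJ)/def2-SVP, and each other level here is a single point on those structures. At the saddle point, the ring fusion is trans. How high is the barrier, where does the product lie, and what does each other level give for these two numbers?

Unless something else is named, barriers are counted from the reactant at its lowest located minimum and given in electronic energy, in the gas phase, at B3LYP-D3(BJ)/def2-SVP. For the saddle point, the calculation finds a barrier of 26.5 kcal/mol at B3LYP-D3(BJ)/def2-SVP in the gas phase, in electronic energy, above the reactant at its lowest located minimum. Across the whole step comes a reaction energy of -24.6 kcal/mol at B3LYP-D3(BJ)/def2-SVP in the gas phase, in electronic energy, between the reactant and the product, each at its lowest located minimum.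

Now we change the basis set. What do the same structures give? Our single point puts the saddle point at a barrier of 29.7 kcal/mol at B3LYP-D3(BJ)/def2-TZVP//B3LYP-D3(BJ)/def2-SVP in the gas phase, in electronic energy, above the reactant at its lowest located minimum. For reactant and product we have a reaction energy of -18.7 kcal/mol at B3LYP-D3(BJ)/def2-TZVP//B3LYP-D3(BJ)/def2-SVP in the gas phase, in electronic energy, between the reactant and the product, each at its lowest located minimum. In electronic energy in the gas phase, the change from B3LYP-D3(BJ)/def2-SVP to B3LYP-D3(BJ)/def2-TZVP//B3LYP-D3(BJ)/def2-SVP raises the barrier, counted from the reactant at its lowest located minimum, by 3.2 kcal/mol.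

Then we return to the original basis set and change the functional. What do these structures give now? For the saddle point we now read a barrier of 24.3 kcal/mol at PBE0-D3(BJ)/def2-SVP//B3LYP-D3(BJ)/def2-SVP in the gas phase, in electronic energy, above the reactant at its lowest located minimum. From reactant to product, the computed value is a reaction energy of -34.1 kcal/mol at PBE0-D3(BJ)/def2-SVP//B3LYP-D3(BJ)/def2-SVP in the gas phase, in electronic energy, between the reactant and the product, each at its lowest located minimum. In electronic energy in the gas phase, the change from B3LYP-D3(BJ)/def2-SVP to PBE0-D3(BJ)/def2-SVP//B3LYP-D3(BJ)/def2-SVP lowers the barrier, counted from the reactant at its lowest located minimum, by 2.2 kcal/mol. Outside that comparison, ωB97M-V/def2-TZVP, which benchmarks usually find more accurate, gives this step a barrier of 31.2 kcal/mol and a reaction energy of -29.7 kcal/mol on the same geometries.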